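Both reactions join the same ketene, `CC=C=O`, to an aldehyde, as in `C[CH:7]=[C:4]=O.CC(C)(C)[CH:5]=[O:2]>>CC(C)(C)[C@H:5]1[C@@H:7](C)[C:4](=O)[O:2]1`. At C7 the ketene carries a methyl group and a hydrogen, and C4 next to it holds the ketene oxygen. The aldehyde carbon C5 carries a hydrogen, the carbonyl oxygen O2 and one alkyl group: a tert-butyl group in `CC(C)(C)[CH:5]=[O:2]`, an isopropyl group in `CC(C)[CH:5]=[O:2]`. Two bonds form, C7-C5 and C4-O2. C7-C4 and C5-O2 each drop to a single bond. The product `C[C@H:7]1[C:4](=O)[O:2][C@H:5]1C(C)(C)C` is a four-membered ring. The varied group stands directly on a reacting atom, C5, and the two members differ by one methyl group in place of a hydrogen on the carbon attached to C5.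

What should that one methyl group do? The forecaster reasoned that the two alkyl groups would be nearly identical electronically. It expected any difference to come from the space around C5 as C7-C5 forms. The forecaster pictured the methyl group on C7 coming close to the group on C5. An isopropyl group could turn its hydrogen toward the incoming ketene, and a tert-butyl group would have no such way out. The forecaster concluded that the isopropyl member would have the lower barrier, and it guessed a size for the gap.

How high are the two barriers? Unless something else is named, an energy here is an electronic energy at ωB97M-V/def2-TZVP on geometries from B3LYP-D3(BJ)/def2-SVP in the gas phase, and a barrier is counted from the separated molecules. The blind forecast that the isopropyl member would have the lower barrier holds: the barrier in electronic energy above the separated molecules at ωB97M-V/def2-TZVP//B3LYP-D3(BJ)/def2-SVP in the gas phase for the isopropyl member, 23.1 kcal/mol, is lower than that for the tert-butyl member, 24.3 kcal/mol. In the calculation, the barrier in electronic energy above the separated molecules at ωB97M-V/def2-TZVP//B3LYP-D3(BJ)/def2-SVP in the gas phase of the tert-butyl member lies 1.2 kcal/mol above that of the isopropyl member. The blind forecast of 2.5 kcal/mol for the gap by which the isopropyl member would lie below the other, both barriers taken in electronic energy above the separated molecules at ωB97M-V/def2-TZVP//B3LYP-D3(BJ)/def2-SVP in the gas phase, came out 1.3 kcal/mol too large, which counts as a hit.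

What do the two transition states look like? The varied group stands on C5. The next bond to ask about is C7-C5. The optimised structures have C7-C5 measuring 2.29 Å at the transition state of the tert-butyl member, beside C7-C5 measuring 2.32 Å at the transition state of the isopropyl member.

The other bond that forms is C4-O2. Bond orders are Wiberg bond orders in the IAO basis, at B3LYP-D3(BJ)/def2-SVP. For C4-O2 and for how far each bond has come, the two members are about the same in the C4-O2 distance, the share of its change in bond order that C7-C5 has made and the share of its change in bond order that C4-O2 has made, all at the transition state. The transition state is early in both members.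

Where does the step end? The reaction energy in electronic energy between the separate, relaxed molecules of the two sides at ωB97M-V/def2-TZVP//B3LYP-D3(BJ)/def2-SVP in the gas phase for the isopropyl member, -34.1 kcal/mol, is lower than that for the tert-butyl member, -31.3 kcal/mol.

At the level of the geometries, the barrier in electronic energy above the separated molecules at B3LYP-D3(BJ)/def2-SVP in the gas phase for the tert-butyl member, 21.2 kcal/mol, is higher than that for the isopropyl member, 19.9 kcal/mol.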